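Look at what sits around the reacting atoms in `CO[C:5](=[CH2:4])[O:9][CH2:2][C:8]#[C:1]c1ccc(Br)cc1>>CO[C:5]([CH2:4][C:1](c1ccc(Br)cc1)=[C:8]=[CH2:2])=[O:9]`. C5 carries a methoxy group and O9, and it is double-bonded to the methylene end C4. O9 leads to the methylene carbon C2, which is joined to the alkyne carbon C8. The other alkyne carbon, C1, bears the bromophenyl ring.

What has to change? C4-C1 forms and O9-C2 breaks. C5-O9 rises to a double bond, and C4-C5 drops to a single bond. C2-C8 rises to a double bond, and C8-C1 drops to a double bond. At the transition state the reacting atoms form a ring of six atoms. The step drawn here, read from left to right, is a propargyl Claisen-type [3,3]-sigmatropic rearrangement to an allene.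

How high should the barrier be? The forecaster reasoned that no charges should separate and that no intermediate should form. The forecaster expected the methoxy group to lower the barrier by making C4 more nucleophilic toward C1. It expected the aryl ring on C1 to help as well, by spreading out a developing charge. Against that, the alkyne end should be a less willing acceptor than an alkene, and bending the linear alkyne toward an allene should cost energy. The forecaster concluded that the barrier should come from balancing these effects.

And the reaction energy? The forecaster reasoned that trading a carbon-carbon pi bond and a carbon-oxygen single bond for a carbon-oxygen pi bond and a carbon-carbon single bond should be strongly favourable. It expected the ester to reinforce this, while the allene should work slightly against it. The step should then run clearly downhill.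

Now for the calculation. What follows is electronic energy at ωB97M-V/def2-TZVP on geometries from B3LYP-D3(BJ)/def2-SVP in the gas phase, with each barrier counted from the reactant at its lowest located minimum, wherever nothing else is named. The saddle point stands at a barrier of 25.3 kcal/mol above the reactant at its lowest located minimum, in electronic energy at ωB97M-V/def2-TZVP//B3LYP-D3(BJ)/def2-SVP in the gas phase. The blind forecast of 27.0 kcal/mol for the barrier in electronic energy above the reactant at its lowest located minimum at ωB97M-V/def2-TZVP//B3LYP-D3(BJ)/def2-SVP in the gas phase proved 1.7 kcal/mol too high, which counts as a hit.

Is that the only number you can call the barrier? Zero-point energy is the vibrational energy that a molecule keeps even in its lowest state. Include it and you reach a barrier of 23.7 kcal/mol above the reactant at its lowest located minimum, in electronic energy with zero-point energy at ωB97M-V/def2-TZVP//B3LYP-D3(BJ)/def2-SVP in the gas phase. One term on, the climb comes to a barrier of 23.4 kcal/mol above the reactant at its lowest located minimum, in enthalpy at ωB97M-V/def2-TZVP//B3LYP-D3(BJ)/def2-SVP in the gas phase. Next in line is a barrier of 25.9 kcal/mol above the reactant at its lowest located minimum, in free energy (harmonic, 1 atm) at ωB97M-V/def2-TZVP//B3LYP-D3(BJ)/def2-SVP in the gas phase. Change the standard state and you read a barrier of 25.9 kcal/mol above the reactant at its lowest located minimum, in free energy (harmonic, 1 M) at ωB97M-V/def2-TZVP//B3LYP-D3(BJ)/def2-SVP in the gas phase. Now turn to the low modes, which give a barrier of 24.8 kcal/mol above the reactant at its lowest located minimum, in free energy (low modes after Grimme, 1 atm) at ωB97M-V/def2-TZVP//B3LYP-D3(BJ)/def2-SVP in the gas phase. With the standard state changed once more, you have a barrier of 24.8 kcal/mol above the reactant at its lowest located minimum, in free energy (low modes after Grimme, 1 M) at ωB97M-V/def2-TZVP//B3LYP-D3(BJ)/def2-SVP in the gas phase.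

From where do you count? The path begins at a minimum of its own, and from that point you count a barrier of 23.4 kcal/mol above the minimum at the reactant end of the path, in electronic energy at ωB97M-V/def2-TZVP//B3LYP-D3(BJ)/def2-SVP in the gas phase.

Where does the step lead? The path ends with a -40.4 kcal/mol reaction energy between the minima at the two ends of the path, in electronic energy at ωB97M-V/def2-TZVP//B3LYP-D3(BJ)/def2-SVP in the gas phase. The same path has a -41.6 kcal/mol reaction energy between the minima at the two ends of the path, in electronic energy at B3LYP-D3(BJ)/def2-SVP in the gas phase. The step has a -40.0 kcal/mol reaction energy between the reactant and the product, each at its lowest located minimum, in electronic energy at ωB97M-V/def2-TZVP//B3LYP-D3(BJ)/def2-SVP in the gas phase. The blind forecast of -21.0 kcal/mol for the reaction energy in electronic energy between the reactant and the product, each at its lowest located minimum at ωB97M-V/def2-TZVP//B3LYP-D3(BJ)/def2-SVP in the gas phase proved 19.0 kcal/mol too high.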